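`C(c1c(cccn1)F)[N:6](CCCCN)C[C@@H]1NCc2c(C1)cccc2.[Br:2][CH2:4]C=C`

Bonds to track: N6-C4 and C4-Br2, in `C(c1c(cccn1)F)[N:6](CCCCN)C[C@@H]1NCc2c(C1)cccc2.[Br:2][CH2:4]C=C>>C=C[CH2:4][N@+:6](CCCCN)(Cc1ncccc1F)C[C@H]1Cc2ccccc2CN1.[Br-:2]`. N6-C4 forms and C4-Br2 breaks. In the substrate N6 carries three carbon substituents; in the product it carries four and bears a formal positive charge. C4 is the methylene carbon that holds Br2 in the allyl bromide, and Br2 appears among the products as bromide. The substrate has three other nitrogens, and none of them is labelled in the bonds that change. The drawing shows a halide displacement at carbon by a tertiary amine.

How high is the barrier of this step? Does one number answer that? Which kind of energy does a quoted value belong to, and from where is it counted?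

Fix one setting for the energies: the measure is gas-phase electronic energy, from the separate molecules, where nothing else is named. A neural network potential named OrbMol v2 provided structures and energies. The computation returns an 18.0 kcal/mol barrier, in electronic energy, above the separate molecules. One starting conformer lies behind the barrier.

Now the kind of energy. Grimme's treatment of low modes gives each vibration an entropy between that of a harmonic oscillator and that of a free rotor, the softer the vibration the closer to the rotor, while zero-point energy and enthalpy stay harmonic. With that treatment in place, free energy (low modes treated after Grimme, at 298 K and 1 atm) in place of electronic energy raises the barrier from the separated molecules by 15.7 kcal/mol. The free-energy figure comes out as a 33.7 kcal/mol barrier, in free energy, above the separate molecules.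

Next question: where does the count begin? Two partners offer two candidates, the separated molecules and the minimum in which the two lie together. Taking that second candidate, the electronic energy gives a 26.2 kcal/mol barrier, in electronic energy, above the partners' complex. The electronic barrier is 8.2 kcal/mol higher from the two partners' complex than from the separated molecules. The same choice in free energy gives a 28.3 kcal/mol barrier, in free energy, above the partners' complex. The potential mimics ωB97M-V with def2-TZVPD.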